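Start with what sits on the reacting atoms. In `COC(=O)[C:2]#[N+:6][N-:8]C` the carbon C2 carries a methyl ester group and is triple-bonded to N6, which has the formal positive charge. N6 is also joined to N8, which has the formal negative charge and carries a methyl group. In `COC[C:1]#[N:7]` the cyano carbon C1 carries a methoxymethyl group and is triple-bonded to N7, and N7 has no other neighbour.

The step as drawn is `COC(=O)[C:2]#[N+:6][N-:8]C.COC[C:1]#[N:7]>>COC[c:1]1[n:8](C)[n:6][c:2](C(=O)OC)[n:7]1`.

As drawn, from left to right, this step is a 1,3-dipolar cycloaddition of a nitrile imine to a nitrile.

The drawn product has a five-membered ring with three nitrogen atoms. In that ring N6 stands between N8 and C2, and N7 stands between C2 and C1. The ester group stays on C2, the methoxymethyl group stays on C1, and the methyl group stays on N8. Both triple bonds of the drawn partners are gone. C2-N7 forms and N8-C1 forms, and these are the two new bonds a chemist looks at. The drawing leaves three things open: how high the climb is, where the transition state lies, and how the two new bonds share the work.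

Unless something else is named, an energy here is an electronic energy at B3LYP-D3(BJ)/def2-SVP in the gas phase, and a barrier is counted from the complex of the two partners. The bond orders are of Wiberg's kind, in the IAO basis.

Where does the transition state lie? The transition state lies at 25% of the stretch of the path in which the bonds change. The pair to read are C2-N7 and N8-C1: at 25% of the stretch of the path in which the bonds change the electronic energy at B3LYP-D3(BJ)/def2-SVP in the gas phase is 11.2 kcal/mol above the complex of the two partners, with C2-N7 at 2.10 Å (bond order 0.26), N8-C1 at 2.41 Å (0.15).

How far have the two forming bonds come at the transition state? The two forming bonds have made 16% of their change in bond order at the transition state, on average: by that measure (under 40% early, over 60% late) it is early; where it lies on the way, in per cent of the stretch, is another measure.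

How high is the climb? The calculation finds a barrier of 11.2 kcal/mol in electronic energy above the complex of the two partners at B3LYP-D3(BJ)/def2-SVP in the gas phase. Beside it stands a barrier of 14.1 kcal/mol in electronic energy above the complex of the two partners at ωB97M-V/def2-TZVP//B3LYP-D3(BJ)/def2-SVP in the gas phase.

Do C2-N7 and N8-C1 change together or one after the other? Along the path N8-C1 lags behind C2-N7. In the computed path, C2-N7 reaches half of its change at 45% of the stretch of the path in which the bonds change, and N8-C1 reaches half of its change at 68% of that stretch. Along the path the bonds change in one stage.

Turn again to C2-N7 and N8-C1, the two bonds of the new ring: at 98% of the stretch of the path in which the bonds change the electronic energy at B3LYP-D3(BJ)/def2-SVP in the gas phase is 52.1 kcal/mol below the complex of the two partners, with C2-N7 at 1.39 Å (bond order 1.24), N8-C1 at 1.49 Å (1.14).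

The point at 98% of that stretch is not the path's end: its energy stands 21.3 kcal/mol above the minimum at the product end of the path. For the whole step the calculation gives a -73.4 kcal/mol reaction energy in electronic energy between the minima at the two ends of the path at B3LYP-D3(BJ)/def2-SVP in the gas phase.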